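`C/[CH:1]=[N:3]/N[N:6]=[C:7]=O`

Start with the ring in which the bonds change: at the saddle point the reacting atoms C1, N3, N6 and C7 form a ring of four atoms. Where do these atoms sit in the starting molecule? Look at `C/[CH:1]=[N:3]/N[N:6]=[C:7]=O`. C1 carries the methyl group and is drawn with a double bond to N3. N3 is joined through a nitrogen that bears a hydrogen to N6, and N6 is drawn with a double bond to C7, the carbon that also holds the oxygen.

Now look at the product, `C[C@H:1]1[C:7](=O)[n:6]2[nH][n:3]21`. Which bonds are new? C1-C7 forms, and N6-N3 forms. C1-N3 drops to a single bond, and N6-C7 drops to a single bond as well. As drawn, the product holds two fused rings that share the bond between the two nitrogen atoms.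

The saddle point and the minima on both sides of it were optimised at B3LYP-D3(BJ)/def2-SVP, and every other level you will meet below is a single point on those structures. That leaves you with questions. How high is the barrier of this step? What does each of the other levels say of it, and by how much does its value differ from that of the geometry's own level?

A word on conventions before any energy: what follows is electronic energy at B3LYP-D3(BJ)/def2-SVP in the gas phase wherever nothing else is named, with each barrier counted from the minimum at the reactant end of the path.

Take the barriers, level by level. In the calculation, keeping the structures of the saddle point and of the minima on both sides as B3LYP-D3(BJ)/def2-SVP gave them, the barrier in electronic energy above the minimum at the reactant end of the path in the gas phase is 67.8 kcal/mol at B3LYP-D3(BJ)/def2-SVP, 69.3 kcal/mol at B3LYP/def2-SVP, 65.6 kcal/mol at M06-2X/def2-TZVP and 61.1 kcal/mol at ωB97M-V/def2-TZVP.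

What about the energy of the product end? The geometry's own level gives a reaction energy of 53.5 kcal/mol in electronic energy between the minima at the two ends of the path at B3LYP-D3(BJ)/def2-SVP in the gas phase. Next you have a reaction energy of 54.9 kcal/mol in electronic energy between the minima at the two ends of the path at B3LYP/def2-SVP//B3LYP-D3(BJ)/def2-SVP in the gas phase. The third level yields a reaction energy of 42.5 kcal/mol in electronic energy between the minima at the two ends of the path at M06-2X/def2-TZVP//B3LYP-D3(BJ)/def2-SVP in the gas phase. The fourth comes out with a reaction energy of 40.1 kcal/mol in electronic energy between the minima at the two ends of the path at ωB97M-V/def2-TZVP//B3LYP-D3(BJ)/def2-SVP in the gas phase.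

Now the shifts of the barrier, in the same order of levels. Set against B3LYP-D3(BJ)/def2-SVP, B3LYP/def2-SVP//B3LYP-D3(BJ)/def2-SVP raises the barrier, counted from the minimum at the reactant end of the path, by 1.5 kcal/mol, both in electronic energy in the gas phase. Set against B3LYP-D3(BJ)/def2-SVP, M06-2X/def2-TZVP//B3LYP-D3(BJ)/def2-SVP lowers the barrier, counted from the minimum at the reactant end of the path, by 2.2 kcal/mol, both in electronic energy in the gas phase. And the last of them? Set against B3LYP-D3(BJ)/def2-SVP, ωB97M-V/def2-TZVP//B3LYP-D3(BJ)/def2-SVP lowers the barrier, counted from the minimum at the reactant end of the path, by 6.8 kcal/mol, both in electronic energy in the gas phase.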